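In `CO[C:2](=[O:3])[N-:5][N+:9]#[C:4]C(F)(F)F` a trifluoromethyl group is bonded to C4 and a methoxy group to C2, the carbon that also holds O3 and N5. The other side of the step is `CO[c:2]1[o:3][c:4](C(F)(F)F)[n:9][n:5]1`. The step drawn here, read from left to right, is a ring closure of an N-acyl nitrile imine to a 1,3,4-oxadiazole. The ring closes through the carbonyl oxygen of the alkoxycarbonyl group on nitrogen, not through that group's alkoxy oxygen. The reactant is an open chain in which C2 carries O3 as a double-bonded oxygen and is joined by a single bond to N5. N5 bears a formal negative charge, N9 a formal positive charge, and a triple bond links N9 to C4. The product is a neutral five-membered ring. The new bond is C4-O3, and the drawing marks no bond that breaks. In the same step, C2-O3 drops to a single bond, N5-C2 rises to a double bond, and C4-N9 drops to a double bond. The formal charges on N5 and N9 are gone on the product side. C4 has two neighbours in the reactant, N9 and the carbon of the trifluoromethyl group, and three in the product, where O3 joins them. O3 has one neighbour in the reactant and two in the product, C2 and C4. The comparison is of electronic energies in the gas phase; only the level of the energy changes: the geometries are those of B3LYP-D3(BJ)/def2-SVP; a reaction energy is the difference between the reactant and the product, each at its lowest located minimum. This step's reaction energy is -25.1 kcal/mol at B3LYP/def2-SVP and -25.7 kcal/mol at B3LYP-D3(BJ)/def2-SVP, a shift of -0.6 kcal/mol. Among the 134 steps counted for this class, the shift has a median of -0.9 kcal/mol, eight of ten from -1.0 kcal/mol to -0.5 kcal/mol; among those counted, this step lies inside that span. For a further step in this class, take 0.9 kcal/mol off the value at B3LYP/def2-SVP, and the result estimates its reaction energy at B3LYP-D3(BJ)/def2-SVP; the margin is 0.4 kcal/mol (how far the span above reaches from its median); the margin tells how well the one level can stand in for the other in this class, not how accurate either is. For this step the rule yields -25.1 kcal/mol less 0.9 kcal/mol, that is -26.0 kcal/mol; at B3LYP-D3(BJ)/def2-SVP the calculation gives -25.7 kcal/mol, 0.3 kcal/mol away, inside the margin. This step's reaction energy is better taken from ωB97M-V/def2-TZVP, which on the same geometries gives -36.3 kcal/mol.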